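Here is the problem as it is set. Carbonic acid `O=C(O)O` meets the dimethylhydrazine `CN(C)N`, and the two come out as an imine and an amino triol: `O[C:6](O)=[O:3].C[N:5]([NH2:8])[CH3:7]>>C[N:5]=[CH2:7].O[C:6](O)([OH:3])[NH2:8]`. How high is the barrier, and where does the saddle point stand between the two sides? For the convention of the answer, the level is B3LYP-D3/TZVP in the gas phase and the energies are given in electronic energy, unless something else is named; a barrier is counted from the separate reactants, each as the data set optimised it on its own. The energies are the RGD1 data set's own, at B3LYP-D3/TZVP; the set assigned the saddle point to this reaction with a trained classifier and reports no path followed from it at a DFT level; bond orders and charges are ours, at B3LYP-D3(BJ)/def2-SVP on the data set's geometries.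

The solution begins with the drawn structures. In the reactants, C6 carries two hydroxyl groups and a double bond to O3. In the hydrazine, N5 holds two methyl groups and the amino nitrogen N8, and H7 sits on the methyl carbon C7. In the products, N8 has left N5 and is attached to C6, while H7 has left C7 and is attached to O3. Two bonds form, N8-C6 and H7-O3. Two bonds break, C7-H7 and N5-N8. Alongside these, C6-O3 drops to a single bond and C7-N5 rises to a double bond. The six reacting atoms H7, C7, N5, N8, C6 and O3 close a ring at the transition state, so everything is exchanged around one six-membered ring.

What would one expect for the height of the barrier? The forecaster reasoned that a carbon-hydrogen bond and a nitrogen-nitrogen bond would both have to be given up in one event. It thought that the new bonds would pay back only part of that cost. The forecaster argued that the two hydroxyl oxygens would feed electron density into the carbonyl group, so that attack at C6 should be harder than at an aldehyde. From these points a high barrier was expected.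

The calculation gives a barrier of 40.4 kcal/mol in electronic energy at B3LYP-D3/TZVP in the gas phase (above the separate reactants, each as the data set optimised it on its own). On the height of the climb, the blind forecast of 42.0 kcal/mol for the barrier in electronic energy at B3LYP-D3/TZVP in the gas phase (above the separate reactants, each as the data set optimised it on its own) came out 1.6 kcal/mol too high, which counts as a hit. For the balance between the two sides the calculation gives a reaction energy of -12.1 kcal/mol in electronic energy at B3LYP-D3/TZVP in the gas phase (between the molecules of the two sides, each as the data set optimised it on its own). For the way back the calculation gives a reverse barrier of 52.5 kcal/mol in electronic energy at B3LYP-D3/TZVP in the gas phase (above the separate products, each as the data set optimised it on its own).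

Next comes the shape of the ring at the saddle point. The forecaster expected N5-N8 to be stretched beyond a normal single bond but still partly held. It reasoned that the addition of N8 to C6 should be the part that has to advance furthest, so that N8-C6 should already be considerably formed.

At the saddle point the calculation gives 1.49 Å for N8-C6 and 1.41 Å for H7-O3 and 1.23 Å for C7-H7 and 1.98 Å for N5-N8 at the transition state. On the new bond to carbon, the forecast of 1.65 Å for N8-C6 came out 0.16 Å too long. On the bond between the two nitrogens, the forecast of 1.85 Å for N5-N8 came out 0.13 Å too short, which counts as a hit.

How far has each bond come? A word on definitions is needed here: bond orders are Wiberg bond orders in the IAO basis and charges are IAO charges, at B3LYP-D3(BJ)/def2-SVP on the data set's geometries. For the two heavy-atom bonds, N8-C6 has made 86% of its change in bond order at the transition state, and N5-N8 has made 50% of its change in bond order. For the hydrogen transfer, C7-H7 has made 39% of its change in bond order, and H7-O3 has made 35% of its change in bond order. Setting the bond to carbon against the hydrogen's new bond, N8-C6 is further along than H7-O3 at the transition state, and at the transition state, N8-C6 is further along than N5-N8. Within the hydrogen transfer itself, C7-H7 and H7-O3 are about equally far along at the transition state. Over the whole ring, on average the four forming and breaking bonds stand at 52% of their change in bond order at the transition state, and the saddle point is central.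

In short: a barrier of 40.4 kcal/mol in electronic energy at B3LYP-D3/TZVP in the gas phase (above the separate reactants, each as the data set optimised it on its own); a central transition state. A second calculation, at the more reliable ωB97M-V/def2-TZVP//B3LYP-D3(BJ)/def2-SVP and with each molecule at its lowest located minimum, gives this step a forward barrier of 58.7 kcal/mol and a reaction energy of -0.6 kcal/mol.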